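Start with what the drawing shows. The reactant is `N[O:1][C:8](N)(O)[CH:9]=[C:3]=[NH:4]`. C8 is a saturated carbon that carries four different things: an amino group, a hydroxyl group, the oxygen O1, and the carbon C9. O1 in turn bears an amino group of its own, so the group that hangs on C8 through O1 is an aminooxy group. C9 is a carbon with one hydrogen, double bonded to C3, and C3 is double bonded again to N4, a nitrogen that holds one hydrogen. C3 has nothing attached to it apart from C9 and N4.

The product is `[H]/[N:4]=[C:3]([O:1]N)\[CH:9]=[C:8](/N)O`. The aminooxy group now sits on C3, while C8 keeps its amino and hydroxyl groups and is drawn with a double bond to C9. As drawn, C3-O1 forms and C8-O1 breaks. C3-C9 drops to a single bond, and C8-C9 rises to a double bond. N4 stays double bonded to C3 in both drawings. The atoms O1, C8, C9 and C3 make up a ring of four atoms at the transition state, so the oxygen moves from one end of a three-carbon chain to the other.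

That leaves the questions a drawing cannot settle. How high is the climb? Where along the path does the top lie? Does O1 let go of C8 and then pick up C3, or do the two events run side by side?

Two conventions are needed to follow the path. For the energies, energies are given in electronic energy at B3LYP-D3(BJ)/def2-SVP in the gas phase, unless something else is named, and a barrier is counted from the minimum at the reactant end of the path. For the bonding, charges are IAO charges and bond orders are Wiberg bond orders in the IAO basis.

The thing to watch on the way up is O1 and its two carbon neighbours, the one it holds and the one it is heading for. On the climb, 26% into the stretch of the path in which the bonds change, the electronic energy at B3LYP-D3(BJ)/def2-SVP in the gas phase stands at 26.1 kcal/mol above the minimum at the reactant end of the path; C3-O1 is 1.95 Å long (bond order 0.24), C8-O1 is 1.67 Å long (0.63).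

Next comes the top itself and its place on the path. For the location, the transition state lies at 41% of the stretch of the path in which the bonds change. The calculation gives a barrier of 30.2 kcal/mol in electronic energy above the minimum at the reactant end of the path at B3LYP-D3(BJ)/def2-SVP in the gas phase. On the same geometries it gives a barrier of 33.3 kcal/mol in electronic energy above the minimum at the reactant end of the path at ωB97M-V/def2-TZVP//B3LYP-D3(BJ)/def2-SVP in the gas phase.

Now the question of sequence for the two bonds to O1. According to the calculation, along the path C3-O1 and C8-O1 change together.

What remains is to look at the same two distances at the product end of the stretch, with the aminooxy group on its new carbon. There, 99% into the stretch of the path in which the bonds change, the electronic energy at B3LYP-D3(BJ)/def2-SVP in the gas phase stands at 8.8 kcal/mol above the minimum at the reactant end of the path; C3-O1 is 1.41 Å long (bond order 0.94), C8-O1 is 2.30 Å long (0.04).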